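`C1COC([C:9](=[CH2:5])[CH2:2][N:6]=[N+:3]=[N-:4])O1`

N4-C5 has to form. N6-C2 has to break. Those are my two bonds, and I fix them in mind now. The step as drawn is `C1COC([C:9](=[CH2:5])[CH2:2][N:6]=[N+:3]=[N-:4])O1>>C1COC([C:9]([CH2:5][N:4]=[N+:3]=[N-:6])=[CH2:2])O1`. As drawn, from left to right, this step is a [3,3]-sigmatropic shift of an allylic azide (Winstein rearrangement). The molecules on the two sides of this step are the same, though atoms have changed places: the step is degenerate.

I read the left side atom by atom. C2 is a methylene carbon. It holds the azide chain through N6. The chain runs N6, N3, N4, and N4 is its free end. N3 bears the formal plus charge, N4 the formal minus. C2 is also bonded to C9. C9 is joined to C5 by a double bond, and C5 is a methylene end. C9 has one more neighbour, a ring carbon. That ring I count apart: five atoms, two of them oxygen, drawn alike on both sides.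

Now the right side. N4 sits on C5. N6 is the free end of the chain. N3 still bears the plus, and N6 bears the minus. C2 is a methylene end, double-bonded to C9. So C2-C9 gains double-bond character, and C9-C5 drops to a single bond. The atoms in play make one line: N4, N3, N6, C2, C9, C5. N4 and C5 stand at its two ends. N6-C2 stands in its middle.

The drawing is read. For the path I need two conventions. What follows is electronic energy at B3LYP-D3(BJ)/def2-SVP in the gas phase, with each barrier counted from the minimum at the reactant end of the path, wherever nothing else is named. By bond order is meant the Wiberg bond order in the IAO basis, by charge the IAO charge. The path runs in one stage.

Where does the transition state lie? The transition state lies at 50% of the stretch of the path in which the bonds change. What do N4-C5 and N6-C2 look like at that place? Once 50% of the stretch of the path in which the bonds change lies behind, the electronic energy at B3LYP-D3(BJ)/def2-SVP in the gas phase has come to 23.7 kcal/mol above the minimum at the reactant end of the path; N4-C5 measures 2.09 Å (bond order 0.38), N6-C2 measures 2.09 Å (0.37).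

How high is the barrier? The calculation gives a barrier that comes to 23.7 kcal/mol above the minimum at the reactant end of the path, in electronic energy at B3LYP-D3(BJ)/def2-SVP in the gas phase. Beside it stands a barrier that comes to 26.5 kcal/mol above the minimum at the reactant end of the path, in electronic energy at ωB97M-V/def2-TZVP//B3LYP-D3(BJ)/def2-SVP in the gas phase.

Is this transition state early, central or late? At the transition state the two forming and breaking bonds stand, on average, at 50% of their change in bond order; under 40% counts as early and over 60% as late, so it is central; the per cent of the stretch measures something else, the place on the way.

I commit to that and walk on. I stay with N4-C5 and N6-C2 for one more point. Once 96% of the stretch of the path in which the bonds change lies behind, the electronic energy at B3LYP-D3(BJ)/def2-SVP in the gas phase has come to 9.1 kcal/mol above the minimum at the reactant end of the path; N4-C5 measures 1.54 Å (bond order 0.87), N6-C2 measures 2.62 Å (0.05).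

At 96% of that stretch the path is not yet at its end: the energy there lies 9.1 kcal/mol above the minimum at the product end of the path. The step has a reaction energy that comes to 0.0 kcal/mol between the minima at the two ends of the path, in electronic energy at B3LYP-D3(BJ)/def2-SVP in the gas phase.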